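For `C[C:8]1(C)[N:5]=[N:6][C:7](CC#N)(CC#N)[S:1]1>>C[C:8](C)=[S+:1][C-:7](CC#N)CC#N.[N:5]#[N:6]`, with C8-N5 and N6-C7 as the bonds to be broken, how far is the barrier of this step corrected, and what margin belongs on a further step of its class?

The step drawn here, read from left to right, is a loss of dinitrogen from a 2,5-dihydro-1,3,4-thiadiazole to a reactive thiocarbonyl ylide, which goes on to a thiirane in the Barton-Kellogg olefination.

The reactant `C[C:8]1(C)[N:5]=[N:6][C:7](CC#N)(CC#N)[S:1]1` is a single molecule built on a five-membered ring, and that ring holds one sulfur atom, two nitrogen atoms and two carbon atoms. S1 is bonded to the two ring carbons, C8 and C7. C8 carries two methyl groups and is also bonded to N5. C7 carries two cyanomethyl groups and is also bonded to N6. Each cyanomethyl group is joined to C7 through its methylene carbon and ends in a cyano group. N5 and N6 are joined by a double bond, neither ring carbon bears a hydrogen, and no atom of the reactant carries a formal charge. Two bonds break, each between a ring carbon and a ring nitrogen, and no bond forms between atoms that were apart in the reactant. One molecule gives two, `[N:5]#[N:6]` and `C[C:8](C)=[S+:1][C-:7](CC#N)CC#N`. In the dinitrogen, N5-N6 rises to a triple bond. In the open chain, C8-S1 rises to a double bond, S1 bears a formal positive charge and C7 a formal negative charge.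

The class here is one where one molecule passes through the saddle point; the barriers stand above the reactant at its lowest located minimum, and B3LYP-D3(BJ)/def2-SVP supplied energies, geometries and harmonic frequencies, for an ideal gas at 298.15 K and 1 atm. A Gibbs free energy of activation adds to the electronic barrier the changes in zero-point energy, thermal enthalpy and, times minus the temperature, entropy. This step shows 32.4 kcal/mol as electronic barrier and 28.4 kcal/mol in free energy, hence a correction of -4.0 kcal/mol. By itself the entropy term is -1.8 kcal/mol: on one molecule's way to the saddle point, translation and nearly all rotation stay as they were. 36 of this class's steps give a median correction of -2.4 kcal/mol; their middle four fifths span -3.5 kcal/mol to -1.8 kcal/mol; the step told here lies under that range. Expect a further step's barrier in free energy to be its electronic barrier less 2.4 kcal/mol, with a margin of 1.1 kcal/mol, as in at least four of five counted steps of the class. What the median correction gives here, 30.0 kcal/mol, misses the computed 28.4 kcal/mol by 1.6 kcal/mol: outside the margin.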